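The groups on and next to the reacting atoms can be read directly from the drawn reaction, `C[O:6][CH2:1]C.C[C:5](C(O)O)=[CH2:2]>>C[O:6][C:5](C)(C(O)O)[CH2:2][CH2:1]C`. The bonds that change in this step: a carbon-carbon bond forms, a carbon-oxygen bond forms, a carbon-oxygen bond breaks and a carbon-carbon double bond becomes a single bond; the members of its class, steps that start from two molecules, drawn from a public data set and recomputed here, share this pattern. The class takes in which changing bonds share an atom and leaves out all else in a structure; in size the members go up to 10 non-hydrogen atoms. The molecule `C[CH2:1][O:6]C` is ethyl methyl ether, drawn neutral like its partner. Its oxygen, O6, carries a methyl group and the methylene carbon C1, and C1 bears two hydrogens and a methyl group. The partner, `[CH2:2]=[C:5](C)C(O)O`, is an alkene whose terminal methylene carbon, C2, is double-bonded to C5. C5 carries no hydrogen: its two further substituents are a methyl group and a carbon bearing two hydroxyl groups and one hydrogen, which places both hydroxyl oxygens two bonds from C5. The reacting atoms are thus C1 and O6 of the ether and C2 and C5 of the alkene. C1-O6 breaks, which parts the ether into an ethyl fragment on C1 and a methoxy fragment on O6. C2-C1 forms at the methylene end of the alkene, C5-O6 forms at its inner carbon, and C5-C2 drops to a single bond. At the saddle point, C1, C2, C5 and O6 form a ring of four atoms. In the product, `C[CH2:1][CH2:2][C:5](C)([O:6]C)C(O)O`, C5 bears four groups other than hydrogen: the methoxy group through O6, the methyl group, the dihydroxymethyl group and a propyl chain attached through C2, whose next carbon is C1. Electronic energies in the gas phase, barriers from the separated molecules; both levels on geometries from B3LYP-D3(BJ)/def2-SVP. The barrier of this step: 79.8 kcal/mol at B3LYP/def2-SVP; 70.7 kcal/mol at B3LYP-D3(BJ)/def2-SVP; the move, -9.1 kcal/mol. Of its class 179 steps are computed alike: for them that move has a median of -6.4 kcal/mol, and eight of ten lie between -8.1 kcal/mol and -5.2 kcal/mol: this step lies under the lower end of that span. Take the barrier at B3LYP/def2-SVP of a next step computed alike and add the median of its class; the barrier at B3LYP-D3(BJ)/def2-SVP should lie within 1.7 kcal/mol of that: the sum lay that near in eight of ten or more of the steps counted. Left as it stands, this step's 79.8 kcal/mol at B3LYP/def2-SVP lies 9.1 kcal/mol from its barrier at B3LYP-D3(BJ)/def2-SVP; the sum with the median, 73.4 kcal/mol, is 2.7 kcal/mol off, outside the allowance. This step is one of the 179 steps counted.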